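`C/[CH:5]=[CH:1]/[CH:8]=[CH2:6].O=[N+]([O-])[C:9]#[C:2]C(F)(F)F>>C[C@@H:5]1[CH:1]=[CH:8][CH2:6][C:9]([N+](=O)[O-])=[C:2]1C(F)(F)F`

`O=[N+]([O-])/[CH:5]=[CH:1]/[CH:8]=[CH2:6].O=[N+]([O-])[C:9]#[C:2]C(F)(F)F>>O=[N+]([O-])[C@@H:5]1[CH:1]=[CH:8][CH2:6][C:9]([N+](=O)[O-])=[C:2]1C(F)(F)F`

As drawn, from left to right, either reaction is a Diels-Alder reaction with an alkyne as the dienophile.

Both reactions use the same alkyne: its triple bond runs between C9 and C2, with a nitro group on C9 and a trifluoromethyl group on C2. Both also use the same four-carbon diene chain. C6 is the methylene end, joined by a double bond to C8; C8 is singly bonded to C1, and C1 is joined by a double bond to C5.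

The bond changes are the same in both reactions. Two bonds form, C6-C9 and C5-C2, and none breaks outright. The two ends of the diene chain tie onto the two alkyne carbons: C6 goes to the carbon with the nitro group, C5 to the carbon with the trifluoromethyl group. Within the chain, C8-C1 rises to a double bond, while C6-C8 and C1-C5 each drop to a single bond. C9-C2 drops from a triple to a double bond.

The one group changed is the group on C5: a methyl group in the methyl member, a nitro group in the nitro member. It sits directly on a reacting atom, the diene carbon that gains the new C5-C2 bond.

Each product is a ring of six carbons, running C5, C1, C8, C6, C9, C2, with double bonds at C8-C1 and C9-C2. C6 is now a ring methylene, and C5 carries one hydrogen and the changed group, right next to the carbon with the trifluoromethyl group. The nitro member's product has nitro groups on C5 and C9; the methyl member's has its nitro group on C9 alone.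

Both kinds of energy are computed on one set of geometries, optimised at B3LYP-D3(BJ)/def2-SVP, with the harmonic frequencies from there; at 1.0 kcal/mol or less a gap counts as too close to call; a barrier means, for both members, the height above the separated molecules; the barriers are given at B3LYP-D3(BJ)/def2-SVP, in the gas phase, all of them; a zero-point-corrected energy holds the electronic energy and the zero-point energy of the harmonic vibrations.

In electronic energy the barrier is 2.7 kcal/mol for the methyl member and 8.5 kcal/mol for the nitro member; the gap is 5.8 kcal/mol, and the lower barrier is the methyl member's.

The methyl member's barrier stands at 4.0 kcal/mol and the nitro member's at 9.4 kcal/mol in the zero-point-corrected energy, a gap of 5.4 kcal/mol with the methyl member as the lower.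

The change from electronic energy to the zero-point-corrected energy moves the methyl member's barrier by +1.3 kcal/mol and the nitro member's by +0.9 kcal/mol; the gap between the two, counted as the nitro member's barrier less the methyl member's, changes from +5.8 kcal/mol to +5.4 kcal/mol, by 0.4 kcal/mol.

Across 215 counted pairs of 239 reactions in this class, a gap moves by 0.1 kcal/mol in the median where a barrier moves by 1.1 kcal/mol (sizes alone), and by 0.2 kcal/mol or less in eight pairs of ten; where the gap is called in electronic energy, in 138 pairs, the order holds in the zero-point-corrected energy in 134, turns in none and is too close to call in 4; this pair is one of those counted.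

When a further pair of the class is taken up, the gap in the zero-point-corrected energy is usually found within 0.2 kcal/mol of the gap in electronic energy; the barriers themselves move at least twice as far: 1.1 kcal/mol in the median against 0.1 kcal/mol; the 0.2 kcal/mol comes from the spread of the gaps' moves and says nothing of the error of the harmonic treatment.

This pair's gap moves by 0.4 kcal/mol, beyond the allowance of 0.2 kcal/mol; the pair's order holds: the methyl member has the lower barrier in electronic energy and in the zero-point-corrected energy.

How often such an estimate holds was counted on some computed cases of the class; for further cases it may hold less often.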